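`CC(C)(c1cccc(F)c1)[C:6]#[CH:5].C[S:8][OH:1]`

C6-H1 and C5-S8 are the bonds to be made and O1-H1 is the bond to be broken in `CC(C)(c1cccc(F)c1)[C:6]#[CH:5].C[S:8][OH:1]>>CC(C)(c1cccc(F)c1)/[CH:6]=[CH:5]/[S@@:8](C)=[O:1]`. As drawn, from left to right, this step is a syn addition of a sulfenic acid to an alkyne over five centres, giving the vinyl sulfoxide.

What is the alkyne? `[CH:5]#[C:6]C(C)(C)c1cccc(F)c1` is a terminal alkyne. C5 carries one hydrogen and is triply bonded to C6. C6 carries a carbon that holds two methyl groups and a benzene ring, and that ring has a fluorine atom meta to the point of attachment.

What is the acid? In `C[S:8][OH:1]`, S8 carries a methyl group and is singly bonded to O1. O1 carries H1.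

What is the product? `C[S@@:8](=[O:1])/[CH:5]=[CH:6]/C(C)(C)c1cccc(F)c1` is a single molecule that holds every atom of the two reactants. S8 carries the methyl group, O1 and C5. The sulfur-oxygen link is drawn double here, and S8 is drawn as a stereocentre with one defined configuration.

What stands at each reacting atom on the product side? H1 passes from O1 to C6, and O1 ends with S8 as its one neighbour. C6-C5 is drawn triple on the alkyne side and double on the product side. C5 holds its original hydrogen and S8. C6 holds the former H1 and the carbon with the two methyl groups.

How are these groups arranged across the new double bond? S8 and the carbon with the two methyl groups are drawn trans to each other, which places S8 and H1 cis.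

The geometries come from B3LYP-D3(BJ)/def2-SVP and stay the same at both levels; reaction energies are differences between the separate, relaxed molecules of the two sides; the comparison is of electronic energies in the gas phase.

The reaction energy of this step is -26.3 kcal/mol at B3LYP-D3(BJ)/def2-SVP, -32.5 kcal/mol at B3LYP-D3(BJ)/def2-TZVP: a shift of -6.2 kcal/mol.

Over 289 counted steps of this class, the median shift is -5.9 kcal/mol, with eight of ten between -6.6 kcal/mol and -4.5 kcal/mol; this step, one of those counted, lies inside that span.

For a further step in this class, its reaction energy at B3LYP-D3(BJ)/def2-SVP less 5.9 kcal/mol stands for the one at B3LYP-D3(BJ)/def2-TZVP, allowing 1.4 kcal/mol, as far as that span reaches from the median; such a margin covers the move from one level to the other and says nothing of the error left at the second.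

Applied to this step, the rule turns -26.3 kcal/mol into -32.2 kcal/mol (less 5.9 kcal/mol); the value computed at B3LYP-D3(BJ)/def2-TZVP is -32.5 kcal/mol, a gap of 0.3 kcal/mol, inside the margin.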